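Question: for the step `[H]/N=C/[C:4](=C)[N+:7]#[C-:1]>>[H]/N=C/[C:4](=C)[C:1]#[N:7]`, what would a reader of the structures alone forecast for the saddle point and the barrier, and what does the calculation give?

The forecaster thought at once of a shift of one carbon atom between two neighbouring atoms. It reasoned that the rest of the molecule should stay a spectator. What the drawn structures show is this. In the reactant `[H]/N=C/[C:4](=C)[N+:7]#[C-:1]` the atom C4 bears a methylene group, the imine carbon and the isocyanide nitrogen N7, which carries a formal positive charge, while the terminal carbon C1 carries a formal negative one. In the product `[H]/N=C/[C:4](=C)[C:1]#[N:7]` the same C4 is bonded to C1 of a cyano group, and the formal charges are gone. Between the two pictures C4-C1 forms and C4-N7 breaks. The three reacting atoms form a ring of three at the transition state.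

On the shape of that ring, the forecaster pictured C4 bridging N7 and C1 roughly evenly. It expected both partial bonds to be stretched beyond ordinary single bonds. The forecaster reasoned that C4-C1 should be the longer of the two, since a carbon-carbon distance was thought to be inherently greater and since the bridging carbon should sit nearer to the nitrogen. On the position, the forecaster argued that the release of energy would push the transition state toward the reactant, but that the triangle would be forced to be almost symmetric, so it expected a central transition state. On the height, the forecaster assumed that the two-atom unit would keep its triple-bond character, so that the cost should come from stretching C4-N7 while C4-C1 would be only partly made. It reasoned further that the conjugated carbon C4 should tolerate the bridging position better than a saturated group would, so that the barrier should be somewhat below that of such a group.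

Now the calculation, geometry before energy. The saddle point shows lengths of 1.68 Å for C4-C1 and 1.78 Å for C4-N7 at the transition state. The forecaster's guess that C4-C1 would be the longer of the two does not hold. For what comes next, charges are IAO charges and bond orders are Wiberg bond orders in the IAO basis, at B3LYP-D3(BJ)/def2-SVP on the data set's geometries. The triangle has a C4-C1 bond order of 0.64 at the transition state and a C4-N7 bond order of 0.47. On how far each bond has changed: C4-C1 stands at 57% of its change in bond order, and C4-N7 stands at 57% of its change in bond order. The calculation also gives a synchronicity of 1.00 at the transition state. The three ring atoms appear as C1 with a charge of -0.07 e at the transition state, C4 with a charge of 0.10 e and N7 with a charge of -0.19 e.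

For the energies, the level is B3LYP-D3/TZVP in the gas phase and the energies are given in electronic energy, unless something else is named; a barrier is counted from the reactant as the data set optimised it on its own. The RGD1 data set gives the energies, at B3LYP-D3/TZVP; ours, on the set's geometries, are the bond orders and charges, at B3LYP-D3(BJ)/def2-SVP; the set assigned the saddle point to this reaction with a trained classifier, and it reports no path followed from it at a DFT level. The calculation gives a barrier in electronic energy at B3LYP-D3/TZVP in the gas phase (above the reactant as the data set optimised it on its own) that comes to 40.6 kcal/mol. Between the two sides it gives a reaction energy in electronic energy at B3LYP-D3/TZVP in the gas phase (between the molecules of the two sides, each as the data set optimised it on its own) that comes to -20.1 kcal/mol. For the back reaction it gives a reverse barrier in electronic energy at B3LYP-D3/TZVP in the gas phase (above the product as the data set optimised it on its own) that comes to 60.7 kcal/mol.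

The verdicts, item by item. On the forming bond: the blind forecast of 1.88 Å for C4-C1 at the transition state is 0.20 Å longer than the calculated value. On the breaking bond: the forecast of 1.78 Å for C4-N7 is exactly the calculated value and counts as a hit. On the position of the saddle point: the blind forecast that the transition state would be central holds: the transition state is central. On the height: the blind forecast of 37.0 kcal/mol for the barrier in electronic energy at B3LYP-D3/TZVP in the gas phase (above the reactant as the data set optimised it on its own) lies 3.6 kcal/mol under the calculated value.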